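The reactant `C[SiH:2](C)[O:4]/[CH:6]=[CH:9]\[C:7](C(F)(F)F)=[O:3]` carries on O4 a silicon atom, Si2, that bears two methyl groups and one hydrogen, and on C7 a trifluoromethyl group; the product is `C[SiH:2](C)[O:3]/[C:7](C(F)(F)F)=[CH:9]\[CH:6]=[O:4]`. As drawn, from left to right, this step is a 1,5-shift of a silyl group between the two oxygens of a silyl enol ether of a 1,3-dicarbonyl compound. In the reactant, O4 is the enol ether oxygen: it is bonded to Si2 and to C6. C6 bears one hydrogen and is doubly bonded to C9. C9 also bears one hydrogen and is singly bonded to C7. C7 is a ketone carbon, doubly bonded to O3 and bearing the trifluoromethyl group, and O3 has no other substituent. The five atoms O4, C6, C9, C7 and O3 make an open chain with an oxygen at each end, and O4 and C7 stand cis across the double bond. The two ends of the chain differ: O4 is attached to a carbon that bears a hydrogen, O3 to a carbon that bears the trifluoromethyl group. Silicon on O4 and silicon on O3 are therefore two distinct isomers. Si2 bears its two methyl groups and its hydrogen on both sides of the reaction, and the trifluoromethyl group is on C7 on both sides. At silicon, one bond forms and one breaks: O3-Si2 forms and O4-Si2 breaks. Within the chain, four bonds change order. C7-C9 rises to a double bond and C6-O4 rises to a double bond, while O3-C7 drops to a single bond and C9-C6 drops to a single bond. New in the product are the enol ether oxygen O3 on C7, bonded to Si2, and an aldehyde group at C6, with O4 as its carbonyl oxygen; O3 and C6 stand cis across the new double bond. Both barriers count from the reactant at its lowest located minimum, at B3LYP-D3(BJ)/def2-SVP, with geometries and harmonic frequencies of that level, as an ideal gas at 298.15 K and 1 atm; in this class one molecule passes through the saddle point. Added here are the changes in zero-point energy and thermal enthalpy and the entropy term, which is minus the temperature times the change in entropy. In electronic energy 10.0 kcal/mol, in free energy 12.4 kcal/mol: this reaction's correction comes to +2.4 kcal/mol. By itself the entropy term is +3.2 kcal/mol: on one molecule's way to the saddle point, translation and nearly all rotation stay as they were. Over 106 counted reactions of the class: a median of +1.2 kcal/mol, +0.4 kcal/mol to +2.2 kcal/mol for four in five; here it lies over that range. A margin of 1.0 kcal/mol around the electronic barrier plus 1.2 kcal/mol took in at least four in five of these reactions: keep it for a further reaction. This reaction's own sum, 11.2 kcal/mol, misses the computed 12.4 kcal/mol by 1.2 kcal/mol: outside the margin.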